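In `C/[C:4](N)=[C:9](\C)N.C[O:2][CH3:1]>>C[O:2][C:9](C)(N)[C:4](C)(N)[CH3:1]`, the alkene carbons C4 and C9 each carry one methyl group and one amino group; each bears a nitrogen directly, and neither bears a hydrogen. The oxygen O2 of the ether stands between two methyl groups, one of which is C1. The steps of one class all share one pattern of changing bonds between the same elements; in this step a carbon-carbon bond forms, a carbon-oxygen bond forms, a carbon-oxygen bond breaks and a carbon-carbon double bond becomes a single bond; the members are steps that start from two molecules, taken from a public data set and computed anew. The class takes in which changing bonds share an atom and leaves out all else in a structure; in size the members go up to 10 non-hydrogen atoms.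

The two molecules are an alkene with four substituents on its double bond and dimethyl ether, and the step splits the ether across that double bond. The C1-O2 bond breaks. Its two fragments go to different alkene carbons: C1-C4 forms and joins the methyl group C1 to C4, while O2-C9 forms and joins the methoxy fragment to C9. C9-C4 drops to a single bond. At the saddle point the reacting atoms C1, O2, C9 and C4 form a ring of four atoms. The product is an open-chain molecule in which C4 now bears two methyl groups and an amino group, and C9 bears a methoxy group, a methyl group and an amino group. Each of these two carbons has four non-hydrogen neighbours.

Both barriers are electronic energies in the gas phase, counted from the separated molecules, on geometries from B3LYP-D3(BJ)/def2-SVP. From M06-2X/def2-TZVP to ωB97M-V/def2-TZVP this step's barrier goes from 82.9 kcal/mol to 78.7 kcal/mol: by -4.2 kcal/mol. Over 179 steps of the class, computed alike, that change has a median of -2.8 kcal/mol; its middle eight tenths run from -4.1 kcal/mol to -1.7 kcal/mol: this step lies under the lower end of that span. What to allow for on a next step of this class computed alike: 1.3 kcal/mol around the barrier at M06-2X/def2-TZVP with the class's median added, as in eight of ten or more of these steps. This step's own barriers, 82.9 kcal/mol at M06-2X/def2-TZVP and 78.7 kcal/mol at ωB97M-V/def2-TZVP, differ by 4.2 kcal/mol; with the median added the sum reads 80.1 kcal/mol and misses by 1.4 kcal/mol: outside the allowance. This step belongs to the 179 steps counted.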